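Let us write the step on the board and look at what sits on the reacting atoms: `C=C[N:2]=[N+:9]=[N-:1].CCC(=O)/[CH:5]=[CH:7]\C>>C=C[N:2]1[N:9]=[N:1][C@H:7](C)[C@@H:5]1C(=O)CC`. N2 carries a vinyl group, and N9 stands between N2 and N1. C5 carries the carbonyl group of an ethyl ketone, and C7 carries a methyl group. The new bonds are N2-C5 and N1-C7, so a five-membered ring closes through N9. C5-C7 drops to a single bond, and N2-N9 drops to a single bond. The step drawn here, read from left to right, is a 1,3-dipolar cycloaddition of an azide to an alkene. In the optimised transition state the reacting atoms form a ring of five atoms, and the carbonyl group on C5 is s-cis.

How high is the barrier of this step? When a colleague asks for that number, which kind of energy do we hand over, and from which zero do we count it?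

Our convention comes first: barriers are counted from the separated molecules; unless something else is named they are given in electronic energy, in the gas phase, at ωB97M-V/def2-TZVP//B3LYP-D3(BJ)/def2-SVP. On that footing the calculation gives a barrier in electronic energy above the separated molecules at ωB97M-V/def2-TZVP//B3LYP-D3(BJ)/def2-SVP in the gas phase that comes to 19.8 kcal/mol.

Now we walk through the kinds of energy, one at a time. With the zero-point term in place we reach a barrier in electronic energy with zero-point energy above the separated molecules at ωB97M-V/def2-TZVP//B3LYP-D3(BJ)/def2-SVP in the gas phase that comes to 21.0 kcal/mol. Next comes a barrier in enthalpy above the separated molecules at ωB97M-V/def2-TZVP//B3LYP-D3(BJ)/def2-SVP in the gas phase that comes to 20.4 kcal/mol. The free energy brings us to a barrier in free energy (harmonic, 1 atm) above the separated molecules at ωB97M-V/def2-TZVP//B3LYP-D3(BJ)/def2-SVP in the gas phase that comes to 33.8 kcal/mol. Our treatment of the low modes then gives a barrier in free energy (low modes after Grimme, 1 atm) above the separated molecules at ωB97M-V/def2-TZVP//B3LYP-D3(BJ)/def2-SVP in the gas phase that comes to 34.5 kcal/mol.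

The standard state is the reference concentration assigned to each dissolved species when its free energy is written down. For the harmonic case that reference gives a barrier in free energy (harmonic, 1 M) above the separated molecules at ωB97M-V/def2-TZVP//B3LYP-D3(BJ)/def2-SVP in the gas phase that comes to 31.9 kcal/mol. For the low modes we write a barrier in free energy (low modes after Grimme, 1 M) above the separated molecules at ωB97M-V/def2-TZVP//B3LYP-D3(BJ)/def2-SVP in the gas phase that comes to 32.6 kcal/mol.

Where does the count begin? The two molecules can stand apart, or they can start from the complex they form, the minimum at the reactant end of the path. From that complex we have a barrier in electronic energy above the complex of the two partners at ωB97M-V/def2-TZVP//B3LYP-D3(BJ)/def2-SVP in the gas phase that comes to 25.3 kcal/mol. The same starting point also carries a barrier in free energy (harmonic, 1 atm) above the complex of the two partners at ωB97M-V/def2-TZVP//B3LYP-D3(BJ)/def2-SVP in the gas phase that comes to 28.2 kcal/mol.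

How far apart do the two zeros lie? Counted from the complex of the two partners the barrier in electronic energy at B3LYP-D3(BJ)/def2-SVP in the gas phase is 6.8 kcal/mol higher than counted from the separated molecules. Keep basis-set superposition in mind: with a double-zeta basis, partners that sit close use each other's basis functions, so the complex and the saddle point both come out a few kcal/mol too low relative to the separated molecules.

Where does the step lead? The step has a -17.0 kcal/mol reaction energy in electronic energy between the minima at the two ends of the path at B3LYP-D3(BJ)/def2-SVP in the gas phase. The path has a -22.8 kcal/mol reaction energy in electronic energy between the minima at the two ends of the path at ωB97M-V/def2-TZVP//B3LYP-D3(BJ)/def2-SVP in the gas phase.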